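Start with the groups around the reacting atoms in `CC(C)(C)[CH2:2][N+:7]#[C-:6]>>CC(C)(C)[CH2:2][C:6]#[N:7]`. As drawn, from left to right, this step is a rearrangement of an isocyanide to a nitrile.

On the left, in `[C-:6]#[N+:7][CH2:2]C(C)(C)C`, C2 is a methylene carbon with two hydrogens. It has two heavy neighbours: on one side the quaternary carbon of a tert-butyl group, which carries three methyl groups, and on the other side N7. N7 bears a formal positive charge and is joined by a triple bond to C6. C6 stands at the end of the chain: it bears a formal negative charge, it has no hydrogen and no other substituent, and N7 is its only neighbour. So the two-atom unit of N7 and C6 hangs from C2 through its nitrogen. The molecule holds six carbons, one nitrogen and eleven hydrogens, and it has no ring as drawn.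

Two bonds change in this step, and both of them belong to C2. C2-N7 breaks and C2-C6 forms. The tert-butyl group stays on C2 in both drawings, none of its own bonds changes, and C2 keeps its two hydrogens. C6 and N7 stay joined by a triple bond on both sides of the arrow, and the atom count stays the same, so the two drawn molecules are isomers.

On the right stands `CC(C)(C)[CH2:2][C:6]#[N:7]`, and it carries formal charges on neither reacting atom. Its new bond is C2-C6: C6 now bears C2 and N7, and N7, at the end of the chain, bears C6 alone.

B3LYP-D3(BJ)/def2-SVP, gas phase, for energies, geometries and harmonic frequencies alike; in this class one molecule passes through the saddle point, and both barriers count from the reactant at its lowest located minimum. Added here is the change in zero-point energy, the energy that a molecule's vibrations keep even at absolute zero. 44.3 kcal/mol in electronic energy, 42.5 kcal/mol with zero-point energy: a correction of -1.8 kcal/mol. 192 reactions counted for the class: a median correction of -1.6 kcal/mol, four in five between -1.8 kcal/mol and -1.6 kcal/mol. A margin of 0.2 kcal/mol around the electronic barrier less 1.6 kcal/mol took in at least four in five of these reactions: keep it for a further reaction. Here: 42.7 kcal/mol with the median correction, 42.5 kcal/mol by the calculation: 0.2 kcal/mol apart, inside the margin.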